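`CC(=O)N(C)c1ccc[c:2]([O:5][C:4](C)=[S:1])c1`

C2-S1 has to be made and C2-O5 has to be broken in this reaction: `CC(=O)N(C)c1ccc[c:2]([O:5][C:4](C)=[S:1])c1>>CC(=O)N(C)c1ccc[c:2]([S:1][C:4](C)=[O:5])c1`. As drawn, from left to right, this step is a 1,3 shift of an aryl group from oxygen to sulfur in O-aryl thiono compounds. The reactant is a benzene ring carrying two groups meta to one another. One is a tertiary amide, whose nitrogen is bonded to a ring carbon and carries a methyl group and an acetyl group. The other is a thiono ester, attached through C2. C2 is a ring carbon with a hydrogen-bearing ring carbon on each side, and O5 is its one substituent. O5 is singly bonded to C4, and C4 carries a methyl group as well as S1, which is joined to it by a double bond. S1 is bonded to C4 alone, so it is the end of the chain, and O5 and C4 are the two atoms that separate it from C2. Reactant and product are neutral isomers, with no formal charge on any atom. In the product, C2 bears S1 in place of O5. O5-C4 rises to a double bond and C4-S1 drops to a single bond, which makes C4 the carbonyl carbon of a thioester, with S1 as the link to the ring. Counted from the reactant at its lowest located minimum: electronic energies, gas phase, geometries from B3LYP-D3(BJ)/def2-SVP throughout. At M06-2X/def2-TZVP this step's barrier is 45.9 kcal/mol, at ωB97M-V/def2-TZVP 43.1 kcal/mol: a move by -2.8 kcal/mol. The 253 steps of its class computed alike show -2.6 kcal/mol in the median for that change, eight of ten between -2.8 kcal/mol and -2.4 kcal/mol: this step lies at the lower edge of that span. The class's median added to the barrier at M06-2X/def2-TZVP estimates the barrier at ωB97M-V/def2-TZVP for a next step computed alike, 0.2 kcal/mol being the allowance: eight of ten or more of the counted steps lay inside. This step's own barriers, 45.9 kcal/mol at M06-2X/def2-TZVP and 43.1 kcal/mol at ωB97M-V/def2-TZVP, differ by 2.8 kcal/mol; counting the median in, the sum is 43.3 kcal/mol, the distance 0.2 kcal/mol: within the allowance. This step is one of the 253 steps counted.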